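Look at what the forecaster had in front of it, and at what it lacked. The forecaster saw the structures, the bonds that change and the questions put to it, and it saw no number of the calculation. You have the same drawing: `[CH2:7]=[S+:6][O-:5].CN(C)C(=O)[C:2]#[CH:1]>>CN(C)C(=O)[C:2]1=[CH:1][CH2:7][S:6][O:5]1`. As drawn, from left to right, this step is a 1,3-dipolar cycloaddition of a sulfine (a thiocarbonyl oxide) to an alkyne. Partner A is `[CH2:7]=[S+:6][O-:5]`, which bears O5, S6 and C7, and partner B is `[CH:1]#[C:2]C(=O)N(C)C`, which bears C1 and C2.

What can you read off by eye? In partner A, C7 is a methylene end with a double bond to S6, and S6 carries a formal positive charge next to O5 with its formal negative charge. In partner B, C1 is the terminal alkyne carbon, and C2 bears the dimethylamide group. Two bonds form, C7-C1 and O5-C2, and the product holds a ring of five atoms: O5, S6, C7, C1 and C2. C7-S6 drops to a single bond, and C1-C2, a triple bond on the left, is drawn double on the right.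

What would somebody with only this drawing say? The forecaster reasoned that no bond would break outright, so the step should be strongly downhill. It expected an early transition state for such a step, with both forming bonds still long.

Which end would arrive first? The forecaster argued that the amide group would withdraw electron density and leave C1 as the electron-poor site. It expected the softer carbon end, C7, to reach C1 first. The harder oxygen end, O5, should close onto C2 later and from farther away. The carbon-carbon bond should therefore be the shorter of the two at the transition state.

And the height of the barrier? The forecaster thought that the amide group would lower the empty orbital of the alkyne and match it to the filled orbital of the dipole. That match and the small size of both partners should ease the climb, while the bending of the linear alkyne should add to it. The loss of conjugation in the sulfine should add to it as well.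

Now the calculation, beginning with the geometry of the saddle point. How close has the carbon end come? The optimised structure has C7-C1 measuring 2.08 Å at the transition state. The forecast of 2.25 Å for C7-C1 was 0.17 Å too long. And the oxygen end? Here the same structure shows O5-C2 measuring 2.43 Å. The forecast of 2.50 Å for O5-C2 was 0.07 Å too long, which counts as a hit. For comparison, the path ends with C7-C1 measuring 1.50 Å at the product end of the path and O5-C2 measuring 1.36 Å.

How far have the bonds come, judged by their orders? By bond order is meant the Wiberg bond order in the IAO basis, by charge the IAO charge, at B3LYP-D3(BJ)/def2-SVP. The new bonds stand at a bond order of 0.41 for C7-C1 at the transition state and a bond order of 0.20 for O5-C2. The bonds inherited from the partners stand at a bond order of 1.35 for C7-S6, a bond order of 2.46 for C1-C2 and a bond order of 1.21 for S6-O5. Measured along the whole path, C7-C1 has made 40% of its change in bond order, and O5-C2 has made 19% of its change in bond order. The two forming bonds have made 29% of their change in bond order on average. Where on the path does that put the saddle point? The blind forecast that the transition state would be early holds: the transition state is early. Along the path O5-C2 lags behind C7-C1, and the path has a single stage.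

Which pair of frontier orbitals lies closest? In the calculation, the gap from the HOMO of partner B to the LUMO of partner A at B3LYP-D3(BJ)/def2-SVP, 4.5 eV, is smaller than the gap from the HOMO of partner A to the LUMO of partner B at B3LYP-D3(BJ)/def2-SVP, 6.4 eV. The forecaster's guess of a match between the filled orbital of the dipole and the empty orbital of the alkyne does not hold at this level: the opposite pair lies closer.

Last comes the energy, and here you need the convention. What follows is electronic energy at ωB97M-V/def2-TZVP on geometries from B3LYP-D3(BJ)/def2-SVP in the gas phase wherever nothing else is named, with each barrier counted from the complex of the two partners. Take the overall step: the calculation has a -44.3 kcal/mol reaction energy in electronic energy between the minima at the two ends of the path at ωB97M-V/def2-TZVP//B3LYP-D3(BJ)/def2-SVP in the gas phase. And the climb to the saddle point? With the saddle point and the minima on both sides kept as optimised at B3LYP-D3(BJ)/def2-SVP, the barrier in electronic energy above the complex of the two partners in the gas phase comes to 19.4 kcal/mol at B3LYP-D3(BJ)/def2-SVP, 21.2 kcal/mol at PBE0-D3(BJ)/def2-TZVP, 23.9 kcal/mol at ωB97X-D/6-311+G(d,p), 27.1 kcal/mol at ωB97X-D/def2-TZVP and 26.7 kcal/mol at ωB97M-V/def2-TZVP. The blind forecast of 15.0 kcal/mol for the barrier in electronic energy above the complex of the two partners at ωB97M-V/def2-TZVP//B3LYP-D3(BJ)/def2-SVP in the gas phase was 11.7 kcal/mol too low.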